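The bonds to make and break come straight off the drawing, `C[C:2](=[O:7])[CH:3]=[C:6]=[O:4].C[C:10]#[CH:5]>>C[c:2]1[o:7][cH:5][c:10](C)[c:6](=[O:4])[cH:3]1`: O7-C5 and C6-C10 form, and no bond breaks outright. Everything else is a reshuffling of bond orders along the chain that those two new bonds tie shut. I start with the left partner, `C[C:2](=[O:7])[CH:3]=[C:6]=[O:4]`, which is acetylketene. Its backbone runs O7, C2, C3, C6, O4. A methyl group sits on C2, and C3 carries one hydrogen. O7 is double-bonded to C2, C3 is double-bonded to C6, and C6 is double-bonded to O4, the ketene oxygen. Reading O7, C2, C3 and C6 as one unit gives four atoms and two double bonds, the layout of a diene with oxygen at one end. The right partner, `[CH:5]#[C:10]C`, is propyne. It brings two atoms joined by a triple bond: C5, which carries the hydrogen, and C10, which carries the methyl group.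

The alkyne has two different ends, so the drawing has to tell us which end goes where. C5 ends up on O7, and C10 ends up on C6. The ring of the product, `C[c:2]1[cH:3][c:6](=[O:4])[c:10](C)[cH:5][o:7]1`, has six atoms: C2, O7, C5, C10, C6 and C3. The two methyl groups therefore stand on C2 and C10. Now I redraw the double bonds around that ring. C2-C3 rises to a double bond. O7-C2 drops to a single bond, which leaves O7 as the ring oxygen, bonded to C2 and C5. C3-C6 drops to a single bond. C5-C10 drops to a double bond. C6-O4 is drawn double on both sides of the arrow, and C6 starts as the middle carbon of the ketene and ends as the ring carbonyl carbon.

Energies are electronic, at B3LYP-D3(BJ)/def2-SVP; the barrier is counted from the complex of the two partners; each number in a solvent rests on single points at the gas-phase geometries and is set against the gas phase; 0.5 kcal/mol or less counts as about the same. The calculation finds a barrier of 21.5 kcal/mol in the gas phase for this ring closure. Acetonitrile raises the barrier by 2.5 kcal/mol in the conductor-like model and raises it by 2.7 kcal/mol in SMD. Toluene raises the barrier by 1.3 kcal/mol in the conductor-like model and raises it by 1.4 kcal/mol in SMD. In the conductor-like model the barrier comes out 1.2 kcal/mol higher in acetonitrile than in toluene. In the drawing, O4 stays outside the ring, on C6. The charges are IAO charges. The labelled atoms are C2, C3, C6, O4 and O7 of the ketene with C5 and C10 of the alkyne; at them O7-C5 and C6-C10 form, C2-C3 rises to a double bond, O7-C2 and C3-C6 drop to a single bond, and C5-C10 drops to a double bond. The labelled atoms bear 0.19 e less charge, whatever its sign, at the transition state than at the reactant end of the path. Of every 100 steps computed alike whose labelled atoms bear over 0.10 e less charge, signs aside, at the transition state, acetonitrile in the conductor-like model lowers the barrier in 30, leaves it about the same in 35 and raises it in 35: this step is one of the 35 with the higher barrier; in SMD acetonitrile raises this step's barrier.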